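`[cH:1]1[cH:10][cH:11][n:6][n:4][cH:8]1.COC(=O)[C:7](SC)=[CH2:3]>>COC(=O)[C@:7]1(SC)[C@@H:8]2[CH:1]=[CH:10][C@@H:11]([N:6]=[N:4]2)[CH2:3]1`

`[cH:1]1[cH:10][cH:11][n:6][n:4][cH:8]1.CC[C:7](C(=O)OC)=[CH2:3]>>CC[C@@:7]1(C(=O)OC)[C@@H:8]2[CH:1]=[CH:10][C@@H:11]([N:6]=[N:4]2)[CH2:3]1`

The two reactions shown share their class: either one, taken from left to right as drawn, is a Diels-Alder reaction of an azine with an alkene or allene.

The single change: C7 carries a methylthio group in the methylthio member and an ethyl group in the ethyl member. On each left-hand side stand two separate molecules: a six-membered ring with two adjacent nitrogen atoms, the same in both reactions, and an alkene with a methyl ester group. In the alkene, C3 is a methylene end, double-bonded to C7, and C7 holds the ester group and the changed group. On each right-hand side stands one molecule, a bicycle with bridgeheads C8 and C11, linked by three two-atom bridges: C1 and C10, N4 and N6, C7 and C3. Two bonds form in both reactions: C11-C3 and C8-C7. C3-C7 drops to a single bond. Inside the former ring, N6-N4 and C1-C10 each rise to a double bond, while C11-N6, N4-C8, C10-C11 and C1-C8 each drop to a single bond. As drawn, no bond is lost outright. The changed group sits directly on an atom whose bonds change, on both sides: C7, an alkene carbon on the left; on the right a ring carbon bonded to C3 and C8.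

The reaction energies compared are electronic ones, from the single level B3LYP-D3(BJ)/def2-SVP; right-hand side less left-hand side, taken between the separate, relaxed molecules of the two sides: that is either member's reaction energy; which member has the lower, that is the more negative, reaction energy is said only for differences above 1.0 kcal/mol; reactants and products keep their gas-phase structures, and the solvent model is applied to these in a single-point calculation.

In the gas phase, -6.5 kcal/mol is computed as the reaction energy of the methylthio member, -7.1 kcal/mol as that of the ethyl member; the two differ by 0.6 kcal/mol: too close to call.

For the reaction energy in a conductor-like polarizable continuum model of acetonitrile the calculation returns -2.6 kcal/mol for the methylthio member and -3.8 kcal/mol for the ethyl member, so that the ethyl member lies 1.2 kcal/mol lower.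

The difference, the ethyl member's reaction energy less the methylthio member's, is what a formal exchange would cost or give: the ethyl member's reaction forwards together with the methylthio member's backwards.

Putting the conductor-like model of acetonitrile in place of the gas phase shifts the methylthio member's reaction energy by +3.9 kcal/mol and the ethyl member's by +3.3 kcal/mol; that takes the difference from -0.6 kcal/mol to -1.2 kcal/mol: a change of 0.6 kcal/mol.

In this class, where 319 pairs of 277 reactions are counted, this change of medium shifts a reaction energy by 1.5 kcal/mol and the difference within a pair by 0.7 kcal/mol, median sizes; in eight pairs out of ten the difference changes by at most 1.3 kcal/mol; ranking is possible in the gas phase for 233 pairs: in the conductor-like model of acetonitrile the ranking comes out the same in 207, opposite in none, too close to call in 26; this pair was itself counted for the class.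

For one more pair from the class, the difference in the gas phase serves as the estimate in the conductor-like model of acetonitrile, to within 1.3 kcal/mol eight times out of ten; in 207 of the 233 ranked pairs the lower member stays the same; single reaction energies are shifted at least twice as much, 1.5 kcal/mol against 0.7 kcal/mol in the median; the accuracy of the continuum model is not what these counts test.

For this pair the rule is off by 0.6 kcal/mol, a miss within the 1.3 kcal/mol that covers eight pairs in ten; in the gas phase no lower member can be named, while in the conductor-like model of acetonitrile the ethyl member lies lower.

How often such an estimate holds was counted on some computed cases of the class; for further cases it may hold less often.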